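`C[c:7]1[n:1][n:3](Cc2ccccc2)[c:5](=O)[o:6]1>>C[C:7]#[N+:1][N-:3]Cc1ccccc1.O=[C:5]=[O:6]`

`C[Si](C)(C)C[n:3]1[n:1][c:7](C)[o:6][c:5]1=O>>C[Si](C)(C)C[N-:3][N+:1]#[C:7]C.O=[C:5]=[O:6]`

As drawn, from left to right, either reaction is a loss of carbon dioxide from a 1,3,4-oxadiazol-2(3H)-one to a nitrile imine.

The single change between the two structures is the group on N3: a benzyl group in the benzyl member, a (trimethylsilyl)methyl group in the (trimethylsilyl)methyl member. Nothing else in the two reactants differs. Each reactant is a five-membered ring. Its atoms run N1, N3, C5, O6, C7 and back to N1; C5 carries an exocyclic carbonyl oxygen and C7 a methyl group. In both members two ring bonds break, C7-O6 and N3-C5, and no new bond forms between atoms that were apart. C5 and O6 leave with the carbonyl oxygen as carbon dioxide, in which C5-O6 rises to a double bond. C7, N1 and N3 remain joined as an open chain. C7-N1 is drawn there as a triple bond, with a positive formal charge on N1 and a negative formal charge on N3. The changed group is bonded to N3 through a methylene carbon, which carries a phenyl ring in the benzyl member and a trimethylsilyl group in the other. N3 is thus an atom that loses a bond, the one to C5, and the group stays on it. The products of each reaction are carbon dioxide and a nitrile imine bearing the methyl group on C7 and the changed group on N3.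

The zero of both barriers is the reactant at its lowest located minimum; gaps of 1.0 kcal/mol or less are left uncalled; all barriers here are electronic energies in the gas phase; the energies at both levels rest on the geometries optimised at B3LYP-D3(BJ)/def2-SVP. The barriers at B3LYP-D3(BJ)/def2-SVP are 53.3 kcal/mol for the benzyl member and 55.0 kcal/mol for the (trimethylsilyl)methyl member, a gap of 1.7 kcal/mol with the benzyl member as the lower. At ωB97M-V/def2-TZVP the calculation gives 58.3 kcal/mol for the benzyl member and 60.7 kcal/mol for the (trimethylsilyl)methyl member; the benzyl member's is the lower by 2.4 kcal/mol. The change from B3LYP-D3(BJ)/def2-SVP to ωB97M-V/def2-TZVP moves the benzyl member's barrier by +5.0 kcal/mol and the (trimethylsilyl)methyl member's by +5.7 kcal/mol; the (trimethylsilyl)methyl member's barrier less the benzyl member's makes a gap of +1.7 kcal/mol before the change and of +2.4 kcal/mol after, a move of 0.7 kcal/mol. With 86 pairs of 41 reactions of this class counted, by size, the median move is 5.6 kcal/mol for a barrier and 0.1 kcal/mol for a gap, and eight gaps of ten move by 0.8 kcal/mol or less; counted over the 29 pairs whose gap is called at B3LYP-D3(BJ)/def2-SVP: the same order at ωB97M-V/def2-TZVP in 28, the other order in none, too close to call in 1; this pair is among those counted. Turning to a further pair of the class, the gap at B3LYP-D3(BJ)/def2-SVP carries over to ωB97M-V/def2-TZVP as it is, within 0.8 kcal/mol in eight cases of ten; the barriers themselves move at least twice as far: 5.6 kcal/mol in the median against 0.1 kcal/mol; what is counted is what the change of level does to a pair's gap, not the error of either level. This pair's own move of the gap, 0.7 kcal/mol, lies within the 0.8 kcal/mol that covers eight cases of ten; and the order stands: the lower barrier is the benzyl member's at B3LYP-D3(BJ)/def2-SVP and at ωB97M-V/def2-TZVP.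

How often such an estimate holds was counted on some computed cases of the class; for further cases it may hold less often.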